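Start with what the drawing gives: `[CH2:3]=[O+:7][O-:9].CS(=O)(=O)[C:5](C)=[CH2:4]>>CS(=O)(=O)[C@:5]1(C)[CH2:3][O:7][O:9][CH2:4]1`. The alkene carbon C5 carries a methyl group and a methylsulfonyl group, and C4 is a bare methylene end. The other molecule is the carbonyl oxide `[CH2:3]=[O+:7][O-:9]`, with C3 at its carbon end and O9 as its terminal oxygen. The second member is drawn the same way: `[CH2:3]=[O+:7][O-:9].CN(C)C(=O)[C:5](C)=[CH2:4]>>CN(C)C(=O)[C@@:5]1(C)[CH2:3][O:7][O:9][CH2:4]1`. C5 keeps its methyl group in both members, and the one swap sits on C5 itself. In the methylsulfonyl member a sulfur is bonded to C5, and that sulfur carries two oxygens and a methyl group. In the dimethylcarbamoyl member a carbonyl carbon is bonded to C5, and that carbon carries an oxygen and a dimethylamino nitrogen.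

The changed atom is one that gains a bond: C3-C5 forms. O9-C4 forms at the neighbouring carbon. C3-O7 drops to a single bond, and C5-C4 drops to a single bond. The drawn product is a five-membered ring.

From the structures alone, the barrier should fall as the group on C5 becomes a stronger electron withdrawer. The forecaster reasoned that such a group would lower the alkene's empty orbital and strengthen the main donor-acceptor interaction. The forecaster judged the dimethylcarbamoyl group a weak acceptor, because the nitrogen lone pair would donate into its carbonyl. The methylsulfonyl group was thought to be a much stronger withdrawer with no internal donor to blunt it. The forecaster concluded that the methylsulfonyl member would have the lower barrier. The gap should be moderate, because the forecaster thought substituent effects in these very easy cycloadditions would be compressed.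

Energies are given in electronic energy at ωB97M-V/def2-TZVP//B3LYP-D3(BJ)/def2-SVP in the gas phase, unless something else is named, and a barrier is counted from the separated molecules. On the direction of the effect, the blind forecast that the methylsulfonyl member would have the lower barrier holds: the barrier in electronic energy above the separated molecules at ωB97M-V/def2-TZVP//B3LYP-D3(BJ)/def2-SVP in the gas phase for the dimethylcarbamoyl member, -2.6 kcal/mol, is higher than that for the methylsulfonyl member, -5.8 kcal/mol. The blind forecast of 2.0 kcal/mol for the gap by which the methylsulfonyl member would lie below the other, both barriers taken in electronic energy above the separated molecules at ωB97M-V/def2-TZVP//B3LYP-D3(BJ)/def2-SVP in the gas phase, came out 1.2 kcal/mol too small, which counts as a hit. Going from the dimethylcarbamoyl group to the methylsulfonyl group, the barrier in electronic energy above the separated molecules at ωB97M-V/def2-TZVP//B3LYP-D3(BJ)/def2-SVP in the gas phase of the methylsulfonyl member lies 3.2 kcal/mol below that of the dimethylcarbamoyl member.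

Now the transition states, one bond at a time. For what follows, charges are IAO charges and bond orders are Wiberg bond orders in the IAO basis, at B3LYP-D3(BJ)/def2-SVP. The swap sits on C5, and C3-C5 is the bond forming at that atom. The next thing to ask is how it stands beside O9-C4. At the transition state of the methylsulfonyl member, O9-C4 and C3-C5 are about equally far along, and at the transition state of the dimethylcarbamoyl member, O9-C4 and C3-C5 are about equally far along. How evenly do the two bonds change? The synchronicity at the transition state of the methylsulfonyl member, 0.89, is smaller than that at the transition state of the dimethylcarbamoyl member, 0.96. The two members are about the same in the mean share of their change in bond order that the two forming bonds have made, the charge on C3 and the charge on C4, all at the transition state. On the position along the path, the transition state is early in both members.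

Back to the atom with the swapped group: the charge on C5 at the transition state of the dimethylcarbamoyl member, -0.07 e, is more positive than that at the transition state of the methylsulfonyl member, -0.27 e. At O9 the methylsulfonyl member shows a charge of -0.37 e on O9 at the transition state of the methylsulfonyl member, and the dimethylcarbamoyl member shows a charge of -0.39 e on O9 at the transition state of the dimethylcarbamoyl member.

Where the step ends: the reaction energy in electronic energy between the separate, relaxed molecules of the two sides at ωB97M-V/def2-TZVP//B3LYP-D3(BJ)/def2-SVP in the gas phase for the dimethylcarbamoyl member, -67.8 kcal/mol, is higher than that for the methylsulfonyl member, -70.3 kcal/mol. A second pair of barriers belongs beside these: the barrier in electronic energy above the separated molecules at B3LYP-D3(BJ)/def2-SVP in the gas phase for the methylsulfonyl member, -10.5 kcal/mol, is lower than that for the dimethylcarbamoyl member, -5.9 kcal/mol.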